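In `CC(=O)c1cccc([C:4]#[N+:6][S-:1])c1.Cl[C:2]#[CH:9]>>CC(=O)c1cccc(-[c:4]2[n:6][s:1][c:2](Cl)[cH:9]2)c1` the substituents at the reacting atoms can be read directly from the drawing. The carbon C4 of `CC(=O)c1cccc([C:4]#[N+:6][S-:1])c1` bears a benzene ring, and that ring carries an acetyl group meta to C4. C4 is triply bonded to N6, which bears a formal positive charge, and N6 is bonded to the terminal S1, which bears a formal negative charge. This partner is a nitrile sulfide. The other partner, `[CH:9]#[C:2]Cl`, is a terminal alkyne: C2 bears a chlorine atom, C9 bears a hydrogen atom, and a triple bond joins the two carbons.

Each partner offers two ends, so the first question is which end meets which. The product `CC(=O)c1cccc(-[c:4]2[cH:9][c:2](Cl)[s:1][n:6]2)c1` answers it as drawn. C4-C9 forms between the aryl-bearing carbon and the hydrogen-bearing carbon, and S1-C2 forms between sulfur and the chlorine-bearing carbon. Chlorine therefore stands on the ring carbon beside sulfur, and the ring hydrogen stands on the carbon beside the aryl-bearing one. Nitrogen and sulfur remain bonded to each other, and every atom of both reactants is present in the product, which holds a five-membered isothiazole ring. The two triple bonds of the reactants, C4-N6 and C9-C2, appear in the product as bonds of that ring. The drawings fix the connections at both ends of the step and give no energy for the path between them. C4, N6, S1, C2 and C9 make up the ring of the product.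

No structure was relaxed in a solvent: each number there rests on single points at the gas-phase geometries and is set against the gas phase; energies are electronic, at B3LYP-D3(BJ)/def2-SVP, the barrier counted from the complex of the two partners; 0.5 kcal/mol or less counts as about the same. For this cycloaddition the calculation finds a barrier of 15.1 kcal/mol in the gas phase. The conductor-like model lowers the barrier by 0.1 kcal/mol in acetonitrile and lowers it by 0.1 kcal/mol in toluene: both count as about the same as in the gas phase. The acetyl group remains on the benzene ring across the step, at the position meta to C4. SMD lowers the barrier by 0.6 kcal/mol in acetonitrile and lowers it by 0.2 kcal/mol in toluene: the second counts as about the same as in the gas phase. Chlorine remains on C2 and hydrogen on C9 across the step. Which of the two continuum models is used, the conductor-like one or SMD, moves the barrier by no more than 0.5 kcal/mol for either solvent. The charges are IAO charges. The labelled atoms are S1, the terminal sulfur; N6, the nitrogen bonded to it; C4, the carbon bearing the aryl group; C2, the alkyne carbon bearing chlorine; and C9, the alkyne carbon bearing hydrogen: C4-C9 and S1-C2 form, and C4-N6 and C9-C2 pass from triple bonds as drawn to bonds of the isothiazole ring. Signs aside, the labelled atoms bear about as much charge at the transition state as at the reactant end of the path. Of every 100 steps computed alike whose labelled atoms bear about as much charge, signs aside, at the transition state, acetonitrile in the conductor-like model lowers the barrier in 46, leaves it about the same in 36 and raises it in 18: this step is one of the 36 with about the same barrier; in SMD acetonitrile lowers this step's barrier.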